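The groups at the reacting atoms can be read from the drawing: `[CH3:4][OH:6].C/[N:9]=[CH:8]/c1cccc(OC(F)(F)F)c1>>[CH2:4]=[O:6].C[NH:9][CH2:8]c1cccc(OC(F)(F)F)c1`. The step drawn here, read from left to right, is an uncatalysed transfer of two hydrogens from an alcohol to an imine.

The alcohol is methanol, `[CH3:4][OH:6]`. Its carbon, C4, carries three hydrogens, H4 among them, and the hydroxyl oxygen O6, and O6 bears H6. No further carbon stands on C4. The imine, `C/[N:9]=[CH:8]/c1cccc(OC(F)(F)F)c1`, has its double bond between C8 and N9. C8 carries one hydrogen and an aryl ring, and N9 carries a methyl group. The aryl ring is a six-membered benzene ring joined to C8 through one ring carbon. A trifluoromethoxy group stands meta to that ring carbon, and its oxygen links the ring to a carbon bearing three fluorines. That group is bonded to neither C8 nor N9.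

C4 and O6 are neighbours in the alcohol, as C8 and N9 are in the imine. Two bonds to hydrogen break in the alcohol: H4-C4 and O6-H6. Two bonds to hydrogen form on the imine: H4-C8 and H6-N9. The hydrogen taken from carbon thus ends on carbon, and the hydrogen taken from oxygen ends on nitrogen. No bond forms between a heavy atom of one molecule and a heavy atom of the other. In the same step, C4-O6 rises to a double bond and C8-N9 drops to a single bond. The new molecules are formaldehyde, `C=O`, and the secondary amine `C[NH:9][CH2:8]c1cccc(OC(F)(F)F)c1`, in which C8 is a methylene carbon and N9 bears a hydrogen beside its methyl group.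

Counted from the separated molecules: electronic energies, gas phase, geometries from B3LYP-D3(BJ)/def2-SVP throughout. At B3LYP/def2-SVP this step's barrier is 27.7 kcal/mol, at B3LYP-D3(BJ)/def2-SVP 21.4 kcal/mol: a move by -6.3 kcal/mol. In its class, 31 steps computed alike, the same change comes to -6.7 kcal/mol in the median and to between -9.0 kcal/mol and -5.8 kcal/mol in eight of ten: this step lies inside that span. A next step of this class computed alike: its barrier at B3LYP/def2-SVP plus the class's median, give or take 2.3 kcal/mol, is what to expect at B3LYP-D3(BJ)/def2-SVP: it held in eight of ten or more of these steps. Held against this step: the sum, 21.0 kcal/mol, lies 0.4 kcal/mol from the barrier at B3LYP-D3(BJ)/def2-SVP, 21.4 kcal/mol: inside the allowance. This step's barrier is better taken from ωB97M-V/def2-TZVP, which on the same geometries gives 32.0 kcal/mol.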